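Notes to self, starting at the ring: the ring of five reacting atoms at the saddle point belongs to this step, `C[CH-:3]/[NH+:1]=[N:5]/N.O[CH3:2]>>C[CH:3]([NH:1][NH:5]N)[CH2:2]O`. What changes in this step is this: a carbon-carbon bond forms, a hydrogen-nitrogen bond forms, a carbon-hydrogen bond breaks and a nitrogen-nitrogen double bond becomes a single bond; the class of this step holds steps that start from two molecules, taken from a public data set and computed anew, that share one pattern of such changes with it. The sorting looks at the changing bonds and at which of them share an atom, at nothing beyond in the molecules; the members hold up to 9 non-hydrogen atoms.

Ring members in order: C3, C2, H2, N5, N1, then back to C3. One molecule, `C[CH-:3]/[NH+:1]=[N:5]/N`, is an open chain of five non-hydrogen atoms. At one end a methyl group sits on C3, which bears one hydrogen and a formal minus charge. C3 is joined to N1, which bears one hydrogen and a formal plus charge, and N1 is joined to N5 by the double bond. N5 carries an amino group, the other end of the chain. The two formal charges cancel, so the chain is neutral overall. The other molecule, `[CH3:2]O`, is methanol: C2 bears the hydroxyl group and three hydrogens, and H2 is one of those three. C3-C2 forms between the charged carbon of the chain and the carbon of methanol. C2-H2 breaks and N5-H2 forms in the same step, so H2 ends on nitrogen. N1-N5 drops to a single bond. The product, `C[CH:3]([CH2:2]O)[NH:1][NH:5]N`, is a chain of three nitrogens on a three-carbon backbone: C3 bears the new bond to C2, which is now a methylene end with the hydroxyl group, and N5 bears the former H2 next to its amino group. Every atom in it is drawn uncharged.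

The two barriers told here count from the separated molecules; in this class two molecules meet at the saddle point; all at B3LYP-D3(BJ)/def2-SVP, geometries and harmonic frequencies too, as ideal gases at 298.15 K and 1 atm each. To reach a free energy of activation the electronic barrier is corrected for zero-point energy, for thermal enthalpy and, through minus the temperature times its change, for entropy. This step's barrier is 37.0 kcal/mol in electronic energy and 48.1 kcal/mol in free energy: a correction of +11.1 kcal/mol. The entropy term alone comes to +13.0 kcal/mol: at the saddle point two molecules move as one unit, and free motion has turned into vibration. The class is counted over 36 steps: their median correction is +9.2 kcal/mol, and four in five of them fall between +8.4 kcal/mol and +10.7 kcal/mol; the step told here lies over that range. The rule to carry over: electronic barrier plus 9.2 kcal/mol gives the barrier in free energy, within 1.5 kcal/mol for at least four in five counted steps. Here: 37.0 kcal/mol plus 9.2 kcal/mol makes 46.2 kcal/mol, against 48.1 kcal/mol computed: 1.9 kcal/mol apart, outside the margin.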